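As drawn, the nitrile oxide `FC(F)(F)[C:5]#[N+:7][O-:6]` carries a trifluoromethyl group on C5, which is joined through N7 to the terminal oxygen O6. The alkyne `COC(=O)[C:9]#[C:1]C(F)(F)F` carries a trifluoromethyl group on C1 and a methyl ester group on C9. Two new bonds are needed to reach `COC(=O)[c:9]1[o:6][n:7][c:5](C(F)(F)F)[c:1]1C(F)(F)F`: C5-C1 forms and O6-C9 forms. The product ring has five members, and its two trifluoromethyl groups sit on the neighbouring atoms C5 and C1.

The forecaster pictured a cycloaddition in which both bonds would form in one transition state. It reasoned that every substituent pulls electron density away, so that the two partners should be electronically mismatched and the barrier should be pushed up somewhat. The forecaster thought that additions of this dipole to alkynes should nonetheless be intrinsically easy. It reasoned that the oxygen terminus would go to the carbon that the ester depletes, which it judged to be the favourable sense, but it mistook C9 for that carbon: by conjugation the ester depletes the far carbon, C1. The forecaster expected the two neighbouring trifluoromethyl groups to add something to the cost. For the reaction energy, the forecaster reasoned that two pi systems would be exchanged for two sigma bonds and a stabilised ring, so that the step should be strongly downhill.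

For the energies a convention is needed: the level is ωB97M-V/def2-TZVP//B3LYP-D3(BJ)/def2-SVP in the gas phase and the energies are given in electronic energy, unless something else is named; a barrier is counted from the separated molecules. The saddle point, in which the reacting atoms form a ring of five atoms, lies at a barrier in electronic energy above the separated molecules at ωB97M-V/def2-TZVP//B3LYP-D3(BJ)/def2-SVP in the gas phase that comes to 11.0 kcal/mol. On the height of this climb, the blind forecast of 13.0 kcal/mol for the barrier in electronic energy above the separated molecules at ωB97M-V/def2-TZVP//B3LYP-D3(BJ)/def2-SVP in the gas phase was 2.0 kcal/mol too high, which counts as a hit. The energy of the whole step is a reaction energy of -92.3 kcal/mol in electronic energy between the separate, relaxed molecules of the two sides at ωB97M-V/def2-TZVP//B3LYP-D3(BJ)/def2-SVP in the gas phase. The blind forecast of -68.0 kcal/mol for the reaction energy in electronic energy between the separate, relaxed molecules of the two sides at ωB97M-V/def2-TZVP//B3LYP-D3(BJ)/def2-SVP in the gas phase was 24.3 kcal/mol too high.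

The same saddle point can also be referred to another zero. Taking the two partners already associated as the starting point, the calculation finds a barrier in electronic energy above the complex of the two partners at ωB97M-V/def2-TZVP//B3LYP-D3(BJ)/def2-SVP in the gas phase that comes to 15.9 kcal/mol.

The method is the next thing to vary, with all geometries kept: with the saddle point and the minima on both sides kept as optimised at B3LYP-D3(BJ)/def2-SVP, the barrier in electronic energy above the separated molecules in the gas phase comes to 6.7 kcal/mol at B3LYP-D3(BJ)/def2-SVP, 13.7 kcal/mol at M06-2X/def2-TZVP, 10.1 kcal/mol at PBE0-D3(BJ)/def2-TZVP, 12.5 kcal/mol at ωB97X-D/6-311+G(d,p) and 11.0 kcal/mol at ωB97M-V/def2-TZVP. Against the geometry's own level, going from B3LYP-D3(BJ)/def2-SVP to M06-2X/def2-TZVP//B3LYP-D3(BJ)/def2-SVP, in electronic energy in the gas phase, raises the barrier, counted from the separated molecules, by 7.0 kcal/mol. For the next functional, going from B3LYP-D3(BJ)/def2-SVP to PBE0-D3(BJ)/def2-TZVP//B3LYP-D3(BJ)/def2-SVP, in electronic energy in the gas phase, raises the barrier, counted from the separated molecules, by 3.3 kcal/mol. Likewise, going from B3LYP-D3(BJ)/def2-SVP to ωB97X-D/6-311+G(d,p)//B3LYP-D3(BJ)/def2-SVP, in electronic energy in the gas phase, raises the barrier, counted from the separated molecules, by 5.7 kcal/mol.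

The medium comes at the end. For acetonitrile, going from the gas phase to the SMD (solvation model based on density) continuum model of acetonitrile at B3LYP-D3(BJ)/def2-SVP, in electronic energy, raises the barrier, counted from the separated molecules, by 1.1 kcal/mol. For toluene, going from the gas phase to the SMD (solvation model based on density) continuum model of toluene at B3LYP-D3(BJ)/def2-SVP, in electronic energy, raises the barrier, counted from the separated molecules, by 1.2 kcal/mol.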